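`F/[CH:5]=[CH:6]/[CH:1]=[CH2:2].C1CC1[CH:3]=[O:7]`

Six atoms make up the ring in which the bonds change: C5, C6, C1 and C2 from the diene, C3 and O7 from the aldehyde. The whole change, with these labels on the atoms, is `F/[CH:5]=[CH:6]/[CH:1]=[CH2:2].C1CC1[CH:3]=[O:7]>>F[C@H:5]1[CH:6]=[CH:1][CH2:2][O:7][C@@H:3]1C1CC1`.

The diene is `[CH2:2]=[CH:1]/[CH:6]=[CH:5]/F`, a chain of four carbons with two double bonds, one between C5 and C6 and one between C1 and C2. At one end of the chain, C5 carries a fluorine and one hydrogen. The other end, C2, is a plain methylene end with no substituent. The two inner carbons, C6 and C1, carry one hydrogen each.

The partner is the aldehyde `[O:7]=[CH:3]C1CC1`. Its carbonyl carbon C3 carries one hydrogen and a cyclopropyl group, a ring of three carbons. O7 is the carbonyl oxygen and has no other substituent.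

When the two molecules join, the fluorine-bearing end of the diene bonds to the carbonyl carbon and the methylene end bonds to the carbonyl oxygen: C5-C3 forms and C2-O7 forms. In the same step, C6-C1 rises to a double bond, C5-C6 drops to a single bond, C1-C2 drops to a single bond and C3-O7 drops to a single bond.

The product is `F[C@H:5]1[CH:6]=[CH:1][CH2:2][O:7][C@@H:3]1C1CC1`, a six-membered ring of five carbons and one oxygen, with one double bond in it. Going round from the oxygen, the ring runs O7, C2, C1, C6, C5, C3. The fluorine stays on C5, now a saturated ring carbon. The cyclopropyl group stays on C3, also saturated now and bonded to the ring oxygen, and its three-carbon ring is untouched. The fluorine and the cyclopropyl group thus end up on neighbouring ring carbons, and C5 and C3 are both stereocentres, with the configurations as drawn.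

As drawn, this reaction is a hetero-Diels-Alder reaction of a diene with a heterodienophile; a card of that class is counted over 36 such reactions that we have computed ourselves, each with a path that joins its two ends; all of them are computed here along the path that takes the exo approach, and pair butadiene or a 1-substituted open-chain diene with an aliphatic aldehyde. At ωB97M-V/def2-TZVP//B3LYP-D3(BJ)/def2-SVP in the gas phase, all energies are electronic; a barrier counts from the separated molecules. Eight of ten barriers of the card lie between 21.1 kcal/mol and 30.8 kcal/mol; the median is 27.4 kcal/mol. Tried on its own members, each left out in turn, the median of the others misses the calculated barrier by 2.8 kcal/mol on the mean; 50% of these estimates lie within two kcal/mol. Made without this reaction, the estimate is 27.4 kcal/mol. The barrier from the calculation itself is 29.0 kcal/mol. This barrier lies inside the span in which eight of ten of the card's barriers lie. The estimate missed by 1.6 kcal/mol, too low; that is smaller than the card's mean error of 2.8 kcal/mol. At the saddle point, C5-C3 measures 2.00 Å to 2.19 Å in eight of ten of the card's reactions, 2.08 Å by the card's estimate and 2.06 Å in the calculation; C2-O7 measures 1.87 Å to 2.05 Å in eight of ten of the card's reactions, 1.97 Å by the card's estimate and 1.99 Å in the calculation. By how far its bonds have changed, this is a central transition state.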